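How do I read two rearrangements of a single molecule side by side, one that moves a hydroxyl group and one that moves a hydrogen atom?

`O[CH:2]1[N:3]=[CH:8][CH:7]([OH:14])[NH:15]1>>[H]/[N:15]=[CH:7]/[CH:8](/[N:3]=[CH:2]/O)[OH:14]` is the first reaction, and `[H]/[N:10]=[C:5](\NC)[C:4](=[O:1])[CH3:13]>>CN[C+:5]([NH2:10])[C:4]([O-:1])=[CH2:13]` is the second reaction. Go through both drawings and find every labelled atom; what I say from here on is read off them.

The first reaction starts from `O[CH:2]1[N:3]=[CH:8][CH:7]([OH:14])[NH:15]1`. It is a ring of five atoms: C2 is bonded to N3, N3 to C8, C8 to C7, C7 to N15, and N15 is bonded to C2. Three of the ring atoms are carbon and two are nitrogen. C2 carries one hydrogen and a hydroxyl group whose oxygen has no label. N3 is joined to C8 by a double bond and bears no hydrogen. C8 carries one hydrogen. C7 carries one hydrogen and the hydroxyl group of O14. N15 carries one hydrogen and is bonded to both C7 and C2. Count the bonds to hydrogen: three on carbon, two on oxygen, one on nitrogen, six altogether.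

Now the changes. C8-O14 forms and C7-O14 breaks: the hydroxyl group moves from C7 to the neighbouring carbon C8, and it keeps its own hydrogen. C2-N15 breaks, and with it the ring is opened. Three bonds of the old ring change their order. C8-N3 drops to a single bond. C2-N3 rises to a double bond. C7-N15 rises to a double bond. The atoms involved, C2, N3, C8, O14, C7 and N15, form a ring of six at the transition state. The product `[H]/[N:15]=[CH:7]/[CH:8](/[N:3]=[CH:2]/O)[OH:14]` is an open chain. C8 is the branching point of the chain, with O14 and N3 on it. On one side C7 is doubly bonded to N15, which keeps its hydrogen. On the other side N3 is doubly bonded to C2, which keeps its unlabelled hydroxyl group. New at the end are two carbon-nitrogen double bonds where single bonds stood, and a hydroxyl group on C8. Gone are the ring and the double bond between N3 and C8. Every hydrogen stays on the atom that held it at the start.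

All barriers here stand at ωB97M-V/def2-TZVP on geometries from B3LYP-D3(BJ)/def2-SVP in the gas phase; each barrier is counted from the minimum at the reactant end of the path. A frequency calculation at B3LYP-D3(BJ)/def2-SVP gives the zero-point and thermal terms; the temperature is 298.15 K. The barrier of the first reaction, kind by kind, in kcal/mol: 45.1 (electronic energy), 43.3 (with zero-point energy), 43.0 (enthalpy), 43.7 (free energy, harmonic, 1 atm), 43.6 (free energy, low modes after Grimme, 1 M).

The second reaction starts from `[H]/[N:10]=[C:5](\NC)[C:4](=[O:1])[CH3:13]`. It is an open chain. C5 is the branching point: it is doubly bonded to N10, which carries one hydrogen; it is singly bonded to a methylamino group, whose atoms have no labels; and it is singly bonded to C4. C4 is a carbonyl carbon, doubly bonded to O1, and its remaining bond goes to the methyl carbon C13. H13 is one of the three hydrogens on C13. Count the bonds to hydrogen again: one on N10, one on the nitrogen of the methylamino group, three in its methyl group, three on C13, eight altogether.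

C13-H13 breaks and N10-H13 forms: the hydrogen leaves the methyl group and ends on the imine nitrogen. C5-N10 drops to a single bond. C4-C13 rises to a double bond. C4-O1 drops to a single bond. The product `CN[C+:5]([NH2:10])[C:4]([O-:1])=[CH2:13]` is drawn with formal charges, a positive one on C5 and a negative one on O1. N10 now carries two hydrogens, C13 has become a methylene end doubly bonded to C4, and the methylamino group is as it was. The chain of carbon, nitrogen and oxygen atoms is joined in the same way on both sides of the arrow.

From electronic energy to free energy, the second reaction's barrier in kcal/mol reads 40.9 (electronic energy), 38.1 (zero-point energy added), 37.5 (enthalpy), 38.6 (free energy, harmonic, 1 atm), 38.6 (free energy, low modes after Grimme, 1 M). A move of the standard state from 1 atm to 1 M changes neither free-energy barrier: one species goes in and one saddle point comes out in each reaction. What is left of the last step once the standard state is set aside, about 0.0 in the first reaction and about 0.0 kcal/mol in the second, is the low modes' treatment after Grimme.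

Now put the drawings side by side. They are alike in several things. Each molecule is built from carbon, nitrogen, oxygen and hydrogen. Each starts with one carbon-nitrogen double bond that is drawn single at the end. In each, something leaves a carbon atom and ends on another atom of the same molecule. They are unlike in many things. One starting molecule is a ring that opens, the other a chain that stays a chain. One has two hydroxyl groups, the other a carbonyl group and two methyl groups. One product is drawn without formal charges, the other with two. What moves in the ring opening is a whole hydroxyl group, from C7 to C8, carbon to carbon. What moves in the chain is H13 alone, from C13 to N10, carbon to nitrogen.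

Read off the named atoms, in the second reaction a hydrogen is among the atoms whose bonds form or break, in the first reaction none is; both start from one molecule and end as one. With the ring opening set beside the hydrogen shift, counted as the first reaction's barrier less the second's, the gap is +4.2 kcal/mol in electronic energy and +5.0 kcal/mol in free energy (low modes after Grimme, 1 M): it has moved by no more than 1.0 kcal/mol. Turning to the hydroxyl shift with ring opening, among the 117 reactions from one molecule with no hydrogen among the atoms whose bonds form or break, whose changing bonds close a ring of six, the zero-point step has a median of -2.2 and its first and last tenth at -3.9 and -0.5 kcal/mol: the first reaction's, -1.8 kcal/mol, lies between these two tenths. In the transfer of H13 from C13 to N10, the second reaction's zero-point step, -2.8 kcal/mol, lies above the last tenth of the 624 reactions from one molecule, where a hydrogen goes from carbon to nitrogen: median -3.9, first and last tenth -4.9 and -3.1 kcal/mol. Hydroxyl shift and hydrogen shift stand side by side again: adding zero-point energy moves the second reaction's barrier by -2.8 and the first reaction's by -1.8 kcal/mol: the second reaction's step is the lower by 1.0 kcal/mol. Counting the bonds to hydrogen off the two drawings, the first reaction has six modes above 2,500 cm-1 in the reactant and six at the saddle point; the second has eight and seven; in both the first count equals the number of bonds to hydrogen atoms; C13-H13, the one bond to hydrogen that breaks in the second reaction, stands beside one such mode that is missing at its saddle point; the first reaction has no bond to hydrogen that breaks and keeps every such mode. With the bonds to hydrogen set apart from everything else in each molecule, the modes above 2,500 cm-1 move the first reaction's barrier by +0.2 and the second's by -4.3 kcal/mol: the second reaction's part is the lower by 4.5 kcal/mol; all other modes together move the first's by -2.0 and the second's by +1.5 kcal/mol. For our pair, a hydroxyl shift with ring opening beside a hydrogen shift, as in 79 of 100 pairs of this kind, the reaction with a hydrogen among the atoms whose bonds form or break has the lower zero-point step. The modes above 2,500 cm-1 are the stretches of the bonds to hydrogen; in the second reaction the hydrogen whose bond breaks has no such stretch at the saddle point, and that stretch's zero-point energy comes off the barrier.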